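`C[C:6](=O)[CH:5](N)[CH2:9][OH:1]`

Start with the reactant, `C[C:6](C(N)[CH2:9][OH:1])=[O:3]`. What sits on the atoms that react? C6 is a carbonyl carbon: it carries a methyl group and a double bond to O3, and it has no hydrogen of its own. Its neighbour bears the amino group; channel 1 labels that carbon C5. Next along comes C9, which has two hydrogens, one of them H9, and the hydroxyl oxygen O1, which carries H1. You have a carbonyl group and a hydroxyl group on one short chain, and two channels to compare.

Which bonds does each channel change? Channel 2 is drawn as `C[C:6](C(N)[CH2:9][OH:1])=[O:3]>>C[CH:6](C(N)[CH:9]=[O:1])[OH:3]`. In it C6-H9 and O3-H1 form, while C9-H9 and O1-H1 break. C9-O1 rises to a double bond, and C6-O3 drops to a single bond. The product is one molecule, `C[CH:6]([OH:3])C(N)[CH:9]=[O:1]`, in which C6 bears the former H9 and O3 carries the former H1. At the transition state the reacting atoms form a ring of six atoms.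

Channel 1 is drawn as `C[C:6](=O)[CH:5](N)[CH2:9][OH:1]>>N[CH:5]=[CH2:9].C[C:6](=O)[OH:1]`. Here C6-O1 forms, while C5-C6 and C9-O1 break, and C5-C9 rises to a double bond. In the reactant O1 is bonded to C9; in the products it is bonded to C6. There are two products: C6 belongs to the acid `CC(=O)O`, and C5 and C9 belong to `C=CN`. At the transition state the reacting atoms form a ring of four atoms.

What would one expect from the structures alone? The forecaster reasoned that the two bonds broken in channel 1 would be strong ones. It thought that the new carbon-oxygen bond would have to form across a tight angle. The forecaster argued that channel 2 would be spared the breaking of any bond between heavy atoms. It reasoned that the six-membered cycle would be an easy geometry to reach. The forecaster thought that the carbonyl group would be polarised in the helpful direction, with O3 gathering the proton and C6 receiving the hydride. The forecaster expected that channel 2 would have the clearly lower barrier.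

Unless something else is named, an energy here is an electronic energy at B3LYP-D3/TZVP in the gas phase, and a barrier is counted from the reactant as the data set optimised it on its own. The energies are the RGD1 data set's own, at B3LYP-D3/TZVP; the set assigned each saddle point to its reaction with a trained classifier and reports no path followed from any of them at a DFT level; bond orders and charges are ours, at B3LYP-D3(BJ)/def2-SVP on the data set's geometries. The blind forecast that channel 2 would have the lower barrier does not hold: the barrier in electronic energy at B3LYP-D3/TZVP in the gas phase (above the reactant as the data set optimised it on its own) on channel 1, 58.7 kcal/mol, and that on channel 2, 58.4 kcal/mol, are about the same.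

How far has each changing bond come at the two saddle points? By bond order is meant the Wiberg bond order in the IAO basis, by charge the IAO charge, at B3LYP-D3(BJ)/def2-SVP on the data set's geometries. Take channel 1: C6-O1 stands at 57% of its change in bond order at the transition state of channel 1, C5-C6 stands at 48% of its change in bond order, and C9-O1 stands at 60% of its change in bond order. In channel 2, look at the bonds to H9: C6-H9 stands at 35% of its change in bond order at the transition state of channel 2, and C9-H9 stands at 44% of its change in bond order. Then the bonds to H1: O3-H1 stands at 74% of its change in bond order, and O1-H1 stands at 75% of its change in bond order.

What can you say of the outcome? In the calculation, the barrier in electronic energy at B3LYP-D3/TZVP in the gas phase (above the reactant as the data set optimised it on its own) of channel 2 and that of channel 1 lie 0.3 kcal/mol apart, which counts as about the same. No winner is named among these channels: the data set holds further channels from this reactant that are not told here.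

Now set the bonds to H1 beside those to H9. O3-H1 is further along than C6-H9 at the transition state of channel 2, and at the transition state of channel 2, O3-H1 is further along than C9-H9. For O1-H1 the picture reads like this: at the transition state of channel 2, O1-H1 is further along than C6-H9, and O1-H1 is further along than C9-H9 at the transition state of channel 2. Between the two bonds to H1 themselves: O1-H1 and O3-H1 are about equally far along at the transition state of channel 2. And where does each saddle point stand as a whole? The transition state is central in both channels. And the reaction energies? The reaction energy in electronic energy at B3LYP-D3/TZVP in the gas phase (between the molecules of the two sides, each as the data set optimised it on its own) on channel 2, 6.2 kcal/mol, is higher than that on channel 1, 4.3 kcal/mol.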